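`CS[C:8]1=[CH:1][C@H:6]2[CH:4]=[CH:3][C@:10]1(C)[O:11][C:2]2=O>>CS[c:8]1[c:10](C)[cH:3][cH:4][cH:6][cH:1]1.O=[C:2]=[O:11]`

`CO[C@:10]12[CH:3]=[CH:4][C@H:6]([C:2](=O)[O:11]1)[CH:1]=[C:8]2SC>>CO[c:10]1[cH:3][cH:4][cH:6][cH:1][c:8]1SC.O=[C:2]=[O:11]`

The two reactions drawn here belong to one class: read from left to right, each is a retro-Diels-Alder loss of carbon dioxide from the bicyclic adduct of a 2-pyrone and an alkyne.

Same in both reactions: the skeleton. Each reactant is a bicyclic with bridgeheads C6 and C10. Three bridges run between them: the alkene carbons C1 and C8, the alkene carbons C4 and C3, and the lactone unit, where C2 carries the carbonyl oxygen and is bonded to C6, while O11 is bonded to C10. A methylthio group sits on C8 in each. The same two bonds break, C6-C2 and C10-O11, and no bond forms between atoms that start out unbonded. O11-C2 rises to a double bond. The drawn double bonds C1-C8 and C4-C3 belong to the six-membered carbon ring, which comes out as a benzene ring. The one change is the group on C10: the methyl member has a methyl group there, the methoxy member a methoxy group, attached through its oxygen. That group sits directly on an end of the breaking bond C10-O11, and C10 is bonded to the methylthio carbon C8. Products: carbon dioxide from C2, O11 and the carbonyl oxygen in both, plus a benzene ring with the methylthio group and the varied group on neighbouring carbons.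

At 1.0 kcal/mol or less a gap counts as too close to call; the zero of both barriers is the reactant at its lowest located minimum; the barriers are given in electronic energy, in the gas phase; each structure is the one optimised at B3LYP-D3(BJ)/def2-SVP, whatever the level of its energy.

At B3LYP/def2-SVP one finds a barrier of 14.3 kcal/mol for the methyl member and of 9.1 kcal/mol for the methoxy member; the methoxy member's is the lower by 5.2 kcal/mol.

At B3LYP-D3(BJ)/def2-SVP the calculation gives 14.0 kcal/mol for the methyl member and 8.9 kcal/mol for the methoxy member, a gap of 5.1 kcal/mol with the methoxy member as the lower.

The barriers move by -0.3 kcal/mol for the methyl member and by -0.2 kcal/mol for the methoxy member between B3LYP/def2-SVP and B3LYP-D3(BJ)/def2-SVP; the gap between the two, counted as the methoxy member's barrier less the methyl member's, changes from -5.2 kcal/mol to -5.1 kcal/mol, by 0.1 kcal/mol.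

For the 329 pairs counted in this class, which 247 reactions make up, a barrier's move has a median size of 0.3 kcal/mol, a gap's move one of 0.1 kcal/mol, and eight of ten gaps move by no more than 0.3 kcal/mol; where the gap is called at B3LYP/def2-SVP, in 126 pairs, the order holds at B3LYP-D3(BJ)/def2-SVP in 116, turns in none and is too close to call in 10; this pair is among those counted.

With a further pair of the class in view, the gap at B3LYP-D3(BJ)/def2-SVP is estimated as the gap at B3LYP/def2-SVP, plus or minus 0.3 kcal/mol in eight cases of ten; a barrier by itself moves by 0.3 kcal/mol in the median, at least twice as far as a gap (0.1 kcal/mol); how true either level is lies outside these numbers.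

Worked on this pair: a move of 0.1 kcal/mol, within the allowance of 0.3 kcal/mol; and the order stands: the lower barrier is the methoxy member's at B3LYP/def2-SVP and at B3LYP-D3(BJ)/def2-SVP.

How often such an estimate holds was counted on some computed cases of the class; for further cases it may hold less often.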